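In the step `CC[C:4]1=[CH:3][CH2:8][N:1]=[N:9][CH2:2]1>>CC[C:4]([CH:3]=[CH2:8])=[CH2:2].[N:1]#[N:9]`, which bonds change, and how high is the barrier?

Start with the ring on the left and walk round it. It has six atoms: C4, C3, C8, N1, N9 and C2. C4 carries the ethyl group, the only substituent on the ring, and its ring neighbours are C3 and C2. C3 is a ring carbon with one hydrogen, joined to C4 by the ring's one carbon-carbon double bond. C8 is a methylene carbon between C3 and N1, and C2 is a methylene carbon between C4 and N9. N1 and N9 are joined by a double bond and carry nothing besides their ring bonds. So the two nitrogens are held to the carbon frame by two single bonds, one at each methylene, and the ethyl group stands on the carbon next to C2 and two bonds away from C8.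

Now look at the right side, where two molecules stand: `[CH2:8]=[CH:3][C:4](=[CH2:2])CC` and `[N:1]#[N:9]`. C2, C4, C3 and C8 make up the chain of the diene, and N1 and N9 make up the nitrogen molecule. Reading the change off the drawings, C8-N1 breaks and C2-N9 breaks, and nothing new is joined: each atom keeps only neighbours it already had. C8-C3 rises to a double bond, and so does C4-C2. C3-C4 drops to a single bond, so the double bond of the ring ends up as the single bond at the centre of the diene. N9-N1 rises to a triple bond. All six ring bonds stand among those that change: two break and four change their order. The ethyl group stays outside all of this, with its bonds as drawn.

How high, then, is the barrier to this change?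

No structure was relaxed in a solvent: each number there rests on single points at the gas-phase geometries and is set against the gas phase; energies are electronic, at B3LYP-D3(BJ)/def2-SVP, the barrier counted from the minimum at the reactant end of the path; 0.5 kcal/mol or less counts as about the same. The calculation gives the step a barrier of 10.4 kcal/mol in the gas phase. In the conductor-like model acetonitrile raises the barrier by 2.2 kcal/mol and toluene raises it by 1.2 kcal/mol. In SMD acetonitrile raises the barrier by 2.9 kcal/mol and toluene raises it by 1.7 kcal/mol. The two continuum models part most for acetonitrile: SMD gives a barrier 0.7 kcal/mol higher than the conductor-like model. The charges are IAO charges. The labelled atoms are the ring atoms N1, N9, C2, C4, C3 and C8, and at them C8-N1 and C2-N9 break, C8-C3 and C4-C2 rise to double bonds, N9-N1 rises to a triple bond and C3-C4 drops to a single bond. At the transition state the labelled atoms bear about as much charge, signs aside, as at the reactant end of the path. Take 100 steps computed alike whose labelled atoms bear about as much charge, signs aside, at the transition state: acetonitrile in the conductor-like model lowers the barrier in 54 of them, leaves it about the same in 33 and raises it in 13; this step is among the 13 with the higher barrier; in SMD acetonitrile raises this step's barrier.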